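Look at `CN(C)C(=O)[CH:9]=[N+:3]=[N-:4].FC(F)(F)[C:5]#[CH:8]>>CN(C)C(=O)[C@@H:9]1[N:3]=[N:4][C:5](C(F)(F)F)=[CH:8]1` and start with what stands on the reacting atoms. On the left you have the diazo compound `CN(C)C(=O)[CH:9]=[N+:3]=[N-:4]`. Its carbon, C9, carries one hydrogen and a dimethylamide group, attached through the carbonyl carbon. What is next to C9? A chain of two nitrogens: N3 in the middle with a formal plus charge, N4 at the end with a formal minus charge. The partner is `[CH:8]#[C:5]C(F)(F)F`, and its two alkyne carbons differ: C5 carries the trifluoromethyl group, while C8 carries one hydrogen. As drawn, from left to right, this step is a 1,3-dipolar cycloaddition of a diazo compound to an alkyne.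

Which bonds have to change? You can read two new ones off the labels. C9-C8 forms between the diazo carbon and the alkyne carbon bearing hydrogen. N4-C5 forms between the end nitrogen and the alkyne carbon bearing the trifluoromethyl group. And what becomes of the multiple bonds already there? C9-N3 drops to a single bond, and C8-C5 goes from a triple bond to a double bond. Now you can see what is new in the product: it is a neutral five-membered ring, and C9 in that ring is a stereocentre bearing its hydrogen and the dimethylamide group. What about the structure between the two ends of the step? At the saddle point, the reacting atoms form a ring of five atoms, and the amide carbonyl group is s-trans to the reacting C9-N3 double bond.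

Barriers from the separated molecules, in electronic energy, in the gas phase, on geometries optimised at B3LYP-D3(BJ)/def2-SVP. 17.1 kcal/mol at M06-2X/def2-TZVP, 15.7 kcal/mol at ωB97M-V/def2-TZVP: this step's barrier moves by -1.4 kcal/mol between the two. The class's own record, 226 steps computed alike: a median move of -1.9 kcal/mol, eight of ten from -2.4 kcal/mol to -1.4 kcal/mol: this step lies at the upper edge of that span. A next step of this class computed alike: its barrier at M06-2X/def2-TZVP plus the class's median, give or take 0.5 kcal/mol, is what to expect at ωB97M-V/def2-TZVP: it held in eight of ten or more of these steps. For this step the sum is 15.2 kcal/mol and the barrier at ωB97M-V/def2-TZVP 15.7 kcal/mol: 0.5 kcal/mol apart, within the allowance.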